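Which bonds have to be made and broken in `CCC(=O)[C@@H:4]([O:7][CH:3]=[CH2:1])[CH:5]=[CH2:9]>>CCC(=O)/[CH:4]=[CH:5]/[CH2:9][CH2:1][CH:3]=[O:7]`? C1-C9 has to form, and O7-C4 has to break.

The step drawn here, read from left to right, is a Claisen-type [3,3]-sigmatropic rearrangement of an allyl vinyl or allyl aryl ether, sulfide or amine.

What is the starting molecule? It is an open chain in which O7 links two carbons. One is C3, the inner carbon of a vinyl group whose methylene end is C1. The other is C4, a stereocentre. C4 also carries one hydrogen, a second vinyl group, made up of C5 and its methylene end C9, and a propanoyl group, bonded through its carbonyl carbon.

What is the product? It is an open chain that holds a ketone and an aldehyde. C3 is the aldehyde carbon and O7 its oxygen. The ketone's carbonyl carbon is bonded to C4.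

What becomes of the bonds between these atoms? C3-O7 rises to a double bond, and so does C4-C5. C1-C3 drops to a single bond, and so does C5-C9. The double bond C4-C5 is drawn trans, with the carbonyl carbon on C4 and C9 on C5 on opposite sides of it.

What shape do the reacting atoms take? At the saddle point they form a ring of six atoms, in a chair.

A solvent model enters by single points alone, on the geometries optimised in the gas phase; a barrier is counted from the reactant at its lowest located minimum; every barrier here is an electronic energy at B3LYP-D3(BJ)/def2-SVP. For this step a barrier of 26.0 kcal/mol in the gas phase stands beside one of 24.1 kcal/mol in a conductor-like polarizable continuum model of acetonitrile; the shift with the change of medium is -1.9 kcal/mol. Among the steps counted for the class, 2,229 in all, this change of medium moves the barrier by -1.2 kcal/mol in the median; -2.1 kcal/mol to -0.2 kcal/mol covers eight of ten steps; this step is one of the counted; it lies within that span. Where a further step of this class comes in, to get the barrier in the conductor-like model of acetonitrile, take 1.2 kcal/mol off the one in the gas phase, plus or minus 1.0 kcal/mol (so far does the span reach from its median); no error of a continuum model is in that margin, only the spread of the shift; more than half of the median shift is margin here (1.0 kcal/mol of 1.2 kcal/mol): the direction carries to a further step, the size much less so. For the step at hand, 26.0 kcal/mol less 1.2 kcal/mol gives 24.8 kcal/mol; in the conductor-like model of acetonitrile the calculation finds 24.1 kcal/mol; the gap, 0.7 kcal/mol, lies inside the margin; had nothing been taken off, 1.9 kcal/mol would lie between the two.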